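Notes to self on a forecast-versus-calculation case. The forecaster could see the drawn structures, the list of bonds that change, the level and the medium; it saw no number. The reaction is `[H]/N=[C:7](/[O:9][CH:8](C)[OH:3])[C:1](=C)C>>C[CH:8]=[O:3].C=[CH:1]C.N=[C:7]=[O:9]`. The reactant `[H]/N=C(/OC(C)O)C(=C)C` falls into three products: `CC=O`, `C=CC` and `N=C=O`.

What the drawing gives. H3 sits on O3, O3 on C8, C8 on O9, O9 on C7, and C7 on C1. Those six atoms make the ring at the saddle point. C1-H3 forms. O3-H3 breaks, C8-O9 breaks, and C7-C1 breaks. C8-O3 rises to a double bond, and C7-O9 rises to a double bond.

Now the forecaster's reasoning, kept short. The forecaster reasoned that O3 would take on double-bond character as H3 left it, and that this should push O9 off C8. It reasoned that the nitrogen on C7 should let C7 take up the change without a build-up of charge. The forecaster argued that the oxygen and nitrogen centres should help the electron flow in the six-membered ring, so it expected a cost under that of an all-carbon fragmentation of this type. The forecaster judged that the transition state should be central, since three bonds break and one forms with the new bonds only partly made. It expected H3 to stand about equally distant from O3 and C1. It expected C8-O9 to be stretched beyond an ordinary single bond but still holding.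

Then the calculation, geometry before energy. The saddle point shows lengths of 1.30 Å for C1-H3 and 1.30 Å for O3-H3 and 2.10 Å for C8-O9 and 1.75 Å for C7-C1 at the transition state. For what follows, charges are IAO charges and bond orders are Wiberg bond orders in the IAO basis, at B3LYP-D3(BJ)/def2-SVP on the data set's geometries. The two bonds to H3 come out as C1-H3 with a bond order of 0.45 at the transition state and O3-H3 with a bond order of 0.36. Around the rest of the ring the calculation gives C8-O9 with a bond order of 0.27 and C7-C1 with a bond order of 0.63. On how far each of these has come: C8-O9 has made 70% of its change in bond order, and C7-C1 has made 35% of its change in bond order. Across the four, on average the four forming and breaking bonds stand at 53% of their change in bond order. The two bonds that gain order show C8-O3 with a bond order of 1.51 and C7-O9 with a bond order of 1.43. Charges worth keeping for later: the calculation gives a charge of -0.49 e on O9 and a charge of 0.40 e on C7.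

Energies next. The convention: barriers are counted from the reactant as the data set optimised it on its own; unless something else is named they are given in electronic energy, in the gas phase, at B3LYP-D3/TZVP. The energies are the RGD1 data set's own, at B3LYP-D3/TZVP; the set assigned the saddle point to this reaction with a trained classifier and reports no path followed from it at a DFT level; bond orders and charges are ours, at B3LYP-D3(BJ)/def2-SVP on the data set's geometries. The calculation gives a barrier of 66.3 kcal/mol in electronic energy at B3LYP-D3/TZVP in the gas phase (above the reactant as the data set optimised it on its own). For the two sides it gives a reaction energy of 14.6 kcal/mol in electronic energy at B3LYP-D3/TZVP in the gas phase (between the molecules of the two sides, each as the data set optimised it on its own). The way back has a reverse barrier of 51.7 kcal/mol in electronic energy at B3LYP-D3/TZVP in the gas phase (above the separate products, each as the data set optimised it on its own).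

Verdicts, item by item. On the look of the saddle point: the blind forecast that the transition state would be central holds: the transition state is central. On the new bond to H3: the blind forecast of 1.45 Å for C1-H3 at the transition state came out 0.15 Å too long, which counts as a hit. On the carbon-oxygen bond that breaks: the forecast of 1.95 Å for C8-O9 came out 0.15 Å too short, which counts as a hit. On the height: the blind forecast of 35.0 kcal/mol for the barrier in electronic energy at B3LYP-D3/TZVP in the gas phase (above the reactant as the data set optimised it on its own) came out 31.3 kcal/mol too low.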